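I start with what sits around the reacting atoms. The ring in `Fc1ccc([C:1]2=[CH:3][CH:4]=[CH:8][C@H:5]2[SiH3:9])cc1` has five carbons. C5 is its one saturated ring carbon. It carries the silyl group, with Si9, and one hydrogen. C5 has two ring neighbours. One is C1, which carries the fluorinated aryl ring and no hydrogen. The other is C8, which carries a hydrogen. C1 is double-bonded to C3, and C8 is double-bonded to C4. C3 and C4 are joined by a single bond.

What can move? The silyl group can leave C5 for either neighbour. That is my fork. I write down both branches.

Path 1 is `Fc1ccc([C:1]2=[CH:3][CH:4]=[CH:8][C@H:5]2[SiH3:9])cc1>>Fc1ccc([C:1]2=[CH:5][C@H:8]([SiH3:9])[CH:4]=[CH:3]2)cc1`. Si9-C8 forms and Si9-C5 breaks. C5-C1 rises to a double bond and C4-C3 rises to a double bond. C8-C4 drops to a single bond and C3-C1 drops to a single bond. The aryl ring stays on a double-bonded carbon.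

Path 2 is `Fc1ccc([C:1]2=[CH:3][CH:4]=[CH:8][C@@H:5]2[SiH3:9])cc1>>Fc1ccc([C@@:1]2([SiH3:9])[CH:3]=[CH:4][CH:8]=[CH:5]2)cc1`. Its reactant is drawn as the mirror image of the one on path 1, but either enantiomer can take either path. Si9-C1 forms and Si9-C5 breaks. C5-C8 rises to a double bond and C3-C4 rises to a double bond. C1-C3 drops to a single bond and C4-C8 drops to a single bond. C1 is now saturated and carries both the silyl group and the aryl ring.

On each branch one bond to silicon forms and one breaks. The event is the same. The receiving carbon differs.

Which carbon should take the silicon? The forecaster reasoned that the aryl ring would stay conjugated with the diene on path 1. It argued that path 2 would cut that conjugation. The forecaster thought that the silyl group would be poorly placed over the aryl-bearing carbon. It reasoned that the aryl ring could spread a partial negative charge at a terminus of the pentadienyl fragment on path 2. It judged that this effect would weigh less than the lost conjugation. It argued that the product of path 2 would be the less stable isomer and that its transition state should lie later and higher. The forecaster expected that path 1 would have the lower barrier. It guessed a figure for the gap as well.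

What follows is electronic energy at ωB97M-V/def2-TZVP on geometries from B3LYP-D3(BJ)/def2-SVP in the gas phase wherever nothing else is named, with each barrier counted from the reactant at its lowest located minimum. The blind forecast that path 1 would have the lower barrier holds: the barrier in electronic energy above the reactant at its lowest located minimum at ωB97M-V/def2-TZVP//B3LYP-D3(BJ)/def2-SVP in the gas phase on path 2, 14.5 kcal/mol, is higher than that on path 1, 12.7 kcal/mol. On the size of the gap, the blind forecast of 2.5 kcal/mol for the gap by which path 1 would lie below the other, both barriers taken in electronic energy above the reactant at its lowest located minimum at ωB97M-V/def2-TZVP//B3LYP-D3(BJ)/def2-SVP in the gas phase, came out 0.7 kcal/mol too large, which counts as a hit.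

In the calculation, the barrier in electronic energy above the reactant at its lowest located minimum at ωB97M-V/def2-TZVP//B3LYP-D3(BJ)/def2-SVP in the gas phase of path 1 lies 1.8 kcal/mol below that of path 2. Taking stock, path 1 is favoured over path 2, of the paths computed.

Next I go to the saddle points, one path at a time. I want the two silicon distances on each.

Path 1 has Si9-C8 as the forming bond and Si9-C5 as the breaking one. Si9-C8 at the transition state of path 1, 2.14 Å, and Si9-C5, 2.15 Å, are about the same.

Path 2 has Si9-C1 as the forming bond and Si9-C5 as the breaking one. Si9-C1 at the transition state of path 2, 2.16 Å, and Si9-C5, 2.18 Å, are about the same.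

I turn to the bond orders now. The bond orders are of Wiberg's kind, in the IAO basis, at B3LYP-D3(BJ)/def2-SVP. Where does each transition state stand on its path? The transition state is central in both paths. Setting the two saddle points side by side, the two paths are about the same in the Si9-C5 distance, the mean share of their change in bond order that the two forming and breaking bonds have made and the synchronicity, all at the transition state.

What differs lies at the product end. I read the two products again. On one, C1 is double-bonded to C5. On the other, C1 is saturated. For these two isomers, the reaction energy in electronic energy between the separate, relaxed molecules of the two sides at ωB97M-V/def2-TZVP//B3LYP-D3(BJ)/def2-SVP in the gas phase on path 1, 0.6 kcal/mol, is lower than that on path 2, 5.5 kcal/mol.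

One last pair of barriers remains. The barrier in electronic energy above the reactant at its lowest located minimum at B3LYP-D3(BJ)/def2-SVP in the gas phase on path 1, 14.7 kcal/mol, is lower than that on path 2, 17.1 kcal/mol.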